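`[H]/N=[C:4](\N)[NH:1][C:2](C)=[C:5](C)C`

On C4 sit a doubly bonded nitrogen with one hydrogen and an amino group, on C2 a methyl group, and on C5 two methyl groups: `[H]/N=[C:4](\N)[NH:1][C:2](C)=[C:5](C)C>>[H]/N=[C:4](\N)[C:5](C)(C)/[C:2](C)=[N:1]/[H]`. The steps of one class all share one pattern of changing bonds between the same elements; in this step a carbon-carbon bond forms, a carbon-nitrogen bond breaks, a carbon-nitrogen single bond becomes a double bond and a carbon-carbon double bond becomes a single bond; the members are steps that start from one molecule, taken from two public data sets and computed anew. Of a structure only the changing bonds, and which of them have an atom in common, decide on membership; 10 non-hydrogen atoms is the largest member's size.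

The reactant is a guanidine with C4 as its central carbon. Its third nitrogen, N1, carries one hydrogen and links C4 to C2, which places an alkene on that nitrogen. The alkene carbons C2 and C5 bear no hydrogen. The reacting atoms are N1, C2, C5 and C4. The C4-C5 bond forms, joining the central carbon of the guanidine to the alkene end that is not attached to N1, and the N1-C4 bond breaks. N1-C2 rises to a double bond and C2-C5 drops to a single bond. At the saddle point these atoms form a ring of four atoms. The product has a new carbon-carbon single bond and a new carbon-nitrogen double bond. C5 now has four carbon neighbours: C4, C2 and its two methyl groups. C2 is the carbon of an imine, and N1 is its nitrogen, with one hydrogen. C4 is now the central carbon of an amidine, bearing its two nitrogens and C5.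

Measured from the minimum at the reactant end of the path, the two barriers share one level, B3LYP-D3(BJ)/def2-SVP in the gas phase, which also gave geometries and harmonic frequencies; in this class one molecule passes through the saddle point. At absolute zero the vibrations still hold energy, the zero-point energy; its change up to the saddle point corrects the electronic barrier. This step has an electronic barrier of 66.7 kcal/mol; with zero-point energy it stands at 64.2 kcal/mol: a correction of -2.5 kcal/mol. 194 of this class's steps give a median correction of -2.3 kcal/mol; their middle four fifths span -3.1 kcal/mol to -1.6 kcal/mol; the step told here lies inside that range. Taking 2.3 kcal/mol off the electronic barrier of each of these steps gave the one with zero-point energy to within 0.8 kcal/mol in at least four cases in five: the margin to keep. Checked on this step itself: 64.4 kcal/mol from the rule, 64.2 kcal/mol from the calculation, a distance of 0.2 kcal/mol, inside the margin.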